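`CC(C)[C@@:3]1(C(F)(F)F)[CH2:6][C:4](=O)[O:2]1`

A: An isopropyl group and a trifluoromethyl group sit on C3, and C3 also carries the ring oxygen O2. Next to C3 stands the methylene carbon C6. C6 is joined to the carbonyl carbon C4, and C4 is joined back to O2.

B: And the ring itself?

A: The reactant `CC(C)[C@@]1(C(F)(F)F)CC(=O)O1` holds a four-membered ring. The whole step as drawn is `CC(C)[C@@:3]1(C(F)(F)F)[CH2:6][C:4](=O)[O:2]1>>CC(C)[C:3](C(F)(F)F)=[O:2].O=[C:4]=[CH2:6]`.

B: What name does it go by?

A: As drawn, from left to right, this step is a [2+2] cycloreversion of a beta-lactone to a ketene and a carbonyl compound.

B: Which bonds have to change?

A: C6-C3 breaks and O2-C4 breaks. C3-O2 rises to a double bond, and C6-C4 rises to a double bond. The isopropyl and trifluoromethyl groups stay on C3 in `CC(C)C(=O)C(F)(F)F`, and C4 and C6 leave as `C=C=O`.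

B: Looking at the structures alone, which of the two ring bonds would go first?

A: The forecaster reasoned that C6-C3 would break first. Breaking it should leave a cation at C3 beside the oxygen lone pair and negative charge on C6 next to the carbonyl. Breaking O2-C4 first would put negative charge on the oxygen and positive charge on C4, and the forecaster judged that less favorable.

B: What about the height of the barrier?

A: The forecaster reasoned that opening the ring and forming the ketone would push the barrier down. It expected the trifluoromethyl group to push the barrier back up by working against the positive charge on C3.

B: And the shape of the path?

A: The forecaster expected one continuous stage through one transition state. That transition state should be central, roughly midway along the path.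

B: Now the calculation. On what footing do its numbers stand?

A: What follows is electronic energy at B3LYP-D3(BJ)/def2-SVP in the gas phase wherever nothing else is named, with each barrier counted from the minimum at the reactant end of the path. Charges are IAO charges and bond orders are Wiberg bond orders in the IAO basis.

B: What is there to look at on the climb?

A: The two ring bonds that break. In the calculation, at 24% of the stretch of the path in which the bonds change the electronic energy at B3LYP-D3(BJ)/def2-SVP in the gas phase is 31.1 kcal/mol above the minimum at the reactant end of the path, with C6-C3 at 1.78 Å (bond order 0.85), O2-C4 at 1.65 Å (0.73).

B: Where is the saddle point, and how high does it stand?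

A: The transition state lies at 58% of the stretch of the path in which the bonds change. Its place on the path: the blind forecast that the transition state would be central does not hold: judged by how far the bond changes have come, the transition state is late. For the height, the calculation gives a barrier in electronic energy above the minimum at the reactant end of the path at B3LYP-D3(BJ)/def2-SVP in the gas phase that comes to 54.9 kcal/mol. Beside it stands a barrier in electronic energy above the minimum at the reactant end of the path at ωB97M-V/def2-TZVP//B3LYP-D3(BJ)/def2-SVP in the gas phase that comes to 58.4 kcal/mol. On the height at the geometry's own level, the blind forecast of 42.0 kcal/mol for the barrier in electronic energy above the minimum at the reactant end of the path at B3LYP-D3(BJ)/def2-SVP in the gas phase came out 12.9 kcal/mol too low.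

B: How many stages does the path have?

A: The blind forecast that the path would run in one stage holds: the path has a single stage.

B: Do the two ring bonds change together or one after the other?

A: C6-C3 reaches half of its change at 52% of the stretch of the path in which the bonds change. O2-C4 reaches half of its change at 43% of that stretch. Regarding the sequence of the two, the blind forecast that C6-C3 would change before O2-C4 along the path has the numbers leaning against it: they put O2-C4 ahead, though not by enough on every measure for a firm call.

B: Past the saddle point, what do those two ring bonds look like, and where does the energy stand?

A: The same two distances are the thing to read, this time on the far side. Computed there, at 96% of the stretch of the path in which the bonds change the electronic energy at B3LYP-D3(BJ)/def2-SVP in the gas phase is 42.1 kcal/mol above the minimum at the reactant end of the path, with C6-C3 at 2.47 Å (bond order 0.08), O2-C4 at 2.37 Å (0.04). At 96% of that stretch the path is not yet at its end: the energy there lies 14.0 kcal/mol above the minimum at the product end of the path. The step as a whole carries a reaction energy of 28.1 kcal/mol in electronic energy between the minima at the two ends of the path at B3LYP-D3(BJ)/def2-SVP in the gas phase.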